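`C=CC[N+:9](=[CH2:5])[O-:8].N#C/[CH:6]=[CH:4]\C#N>>C=CC[N:9]1[CH2:5][C@H:6](C#N)[C@H:4](C#N)[O:8]1`

`C1CC1[N+:9](=[CH2:5])[O-:8].N#C/[CH:6]=[CH:4]\C#N>>N#C[C@H:6]1[CH2:5][N:9](C2CC2)[O:8][C@H:4]1C#N`

The two reactions shown share their class: either one, taken from left to right as drawn, is a 1,3-dipolar cycloaddition of a nitrone to an alkene.

Both the allyl member and the cyclopropyl member have one and the same alkene on the left-hand side, in which a double bond joins C6 to C4 and each of these two carbons bears a cyano group. Beside it stands a nitrone, whose nitrogen N9 carries a formal positive charge and is bonded to the methylene carbon C5 by a double bond and to O8, with a formal negative charge, by a single bond. The right-hand side of each reaction is one molecule without formal charges, built on a five-membered ring of N9, C5, C6, C4 and O8. Two bonds form in both reactions: C5-C6 and O8-C4. C5-N9 drops to a single bond, and C6-C4 drops to a single bond. The drawing shows no bond that breaks. The one group that is changed is the substituent on N9: an allyl group in the allyl member, a cyclopropyl group in the cyclopropyl member. The allyl group is a three-carbon chain with a terminal carbon-carbon double bond, joined to N9 through its methylene end; the cyclopropyl group is a three-membered carbon ring, joined to N9 through one ring carbon. On both sides the group stands directly on N9, an atom whose bond to C5 changes, and next to C5 and O8, the atoms at which the new bonds close.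

Two reaction energies within 1.0 kcal/mol of each other are too close to call; otherwise the more negative one is named as the lower; neither the kind of energy nor the level changes: each number is an electronic reaction energy at B3LYP-D3(BJ)/def2-SVP; the four numbers rest on the structures optimised in the gas phase; right-hand side less left-hand side, taken between the separate, relaxed molecules of the two sides: that is either member's reaction energy.

Taken in the gas phase, the reaction energy is -26.6 kcal/mol in the allyl member's case and -25.1 kcal/mol in the cyclopropyl member's: the allyl member is lower in reaction energy by 1.5 kcal/mol.

In a conductor-like polarizable continuum model of toluene, -24.9 kcal/mol is computed as the reaction energy of the allyl member, -24.0 kcal/mol as that of the cyclopropyl member; with a difference of 0.9 kcal/mol no lower member is named.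

The difference, the cyclopropyl member's reaction energy less the allyl member's, is what a formal exchange would cost or give: the cyclopropyl member's reaction forwards together with the allyl member's backwards.

Putting the conductor-like model of toluene in place of the gas phase shifts the allyl member's reaction energy by +1.7 kcal/mol and the cyclopropyl member's by +1.1 kcal/mol; the difference between the two changes by 0.6 kcal/mol, from +1.5 kcal/mol to +0.9 kcal/mol.

From 353 reactions of this class 286 pairs were formed and counted: signs aside, the median is 2.1 kcal/mol for a reaction energy's shift and 0.4 kcal/mol for a difference's change, and 0.7 kcal/mol bounds the change in eight pairs out of ten; of 195 pairs with a lower member in the gas phase, that member is still the lower in the conductor-like model of toluene in 176, the other one in none, and the call is too close in 19; this pair was itself counted.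

For a pair of the class that was not counted, no correction is applied: the difference in the gas phase is taken over in the conductor-like model of toluene, and eight times out of ten that misses by 0.7 kcal/mol or less; of the 195 ranked pairs the ranking survives in 176; one reaction energy alone shifts by 2.1 kcal/mol in the median, at least double the 0.4 kcal/mol of a difference; agreement between the two settings is counted; the accuracy of the continuum model is a separate matter.

For this pair the rule is off by 0.6 kcal/mol, a miss within the 0.7 kcal/mol that covers eight pairs in ten; and a ranking is possible in the gas phase (the allyl member lower) but not in the conductor-like model of toluene.

How often such an estimate holds was counted on some computed cases of the class; for further cases it may hold less often.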